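Start with the groups as drawn. The diene `F/[CH:6]=[CH:9]/[CH:2]=[CH2:4]` is a chain of four carbons, C6, C9, C2 and C4. C6 carries the fluorine at one end, and C4 is a plain methylene end. The partner `COC(=O)[C:1](Cl)=[CH2:7]` has both of its groups on one carbon: C1 holds the chlorine and the ester group, and C7 is a plain methylene end.

Two new carbon-carbon bonds form, and a six-membered ring closes. There are two ways to pair the ends. In the ortho pairing, C4 bonds to C7 and C6 bonds to C1, as in `F/[CH:6]=[CH:9]/[CH:2]=[CH2:4].COC(=O)[C:1](Cl)=[CH2:7]>>COC(=O)[C@:1]1(Cl)[C@@H:6](F)[CH:9]=[CH:2][CH2:4][CH2:7]1`, and the fluorine and the chlorine land on neighbouring ring carbons. In the meta pairing, C4 bonds to C1 and C6 bonds to C7, as in `F/[CH:6]=[CH:9]/[CH:2]=[CH2:4].COC(=O)[C:1](Cl)=[CH2:7]>>COC(=O)[C@@:1]1(Cl)[CH2:4][CH:2]=[CH:9][C@H:6](F)[CH2:7]1`, and C7 stands between the two carbons that carry the halogens. Each pairing also goes by two names, exo and endo. The same bonds are made, and the drawn products differ at the carbon bearing fluorine. That gives four paths: exo ortho to `COC(=O)[C@@:1]1(Cl)[CH2:7][CH2:4][CH:2]=[CH:9][C@@H:6]1F`, exo meta to `COC(=O)[C@@:1]1(Cl)[CH2:4][CH:2]=[CH:9][C@H:6](F)[CH2:7]1`, endo meta to `COC(=O)[C@@:1]1(Cl)[CH2:4][CH:2]=[CH:9][C@@H:6](F)[CH2:7]1` and endo ortho to `COC(=O)[C@@:1]1(Cl)[CH2:7][CH2:4][CH:2]=[CH:9][C@H:6]1F`. On each one, C2-C9 rises to a double bond, and C4-C2, C9-C6 and C7-C1 each drop to a single bond. At each transition state the reacting atoms form a ring of six atoms, with the ester carbonyl group s-cis to the reacting C7-C1 double bond.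

What is open? How far have the new bonds come at each transition state? How high is each barrier, and does one pairing or one name stand apart?

Some conventions come in here. On progress, bond orders are Wiberg bond orders in the IAO basis, at B3LYP-D3(BJ)/def2-SVP. For the heights, barriers are counted from the separated molecules; unless something else is named they are given in electronic energy, in the gas phase, at ωB97M-V/def2-TZVP//B3LYP-D3(BJ)/def2-SVP.

Begin with the exo ortho path. Its optimised transition state has C4-C7 at 2.03 Å and C6-C1 at 2.57 Å at the transition state of the exo ortho path, and the two forming bonds have made 34% of their change in bond order on average. The calculation gives it a 16.9 kcal/mol barrier in electronic energy above the separated molecules at ωB97M-V/def2-TZVP//B3LYP-D3(BJ)/def2-SVP in the gas phase on the exo ortho path.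

Now keep the name and swap the pairing. The saddle point of the exo meta path shows C4-C1 at 2.45 Å and C6-C7 at 2.08 Å at the transition state of the exo meta path, and the two forming bonds have made 34% of their change in bond order on average. This path has a 17.9 kcal/mol barrier in electronic energy above the separated molecules at ωB97M-V/def2-TZVP//B3LYP-D3(BJ)/def2-SVP in the gas phase on the exo meta path.

Next, the endo name on the same pairing. Here the structure has C4-C1 at 2.47 Å and C6-C7 at 2.06 Å at the transition state of the endo meta path, and the two forming bonds have made 34% of their change in bond order on average. The climb comes to a 17.4 kcal/mol barrier in electronic energy above the separated molecules at ωB97M-V/def2-TZVP//B3LYP-D3(BJ)/def2-SVP in the gas phase on the endo meta path.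

That leaves the fourth combination. Its saddle point shows C4-C7 at 2.00 Å and C6-C1 at 2.63 Å at the transition state of the endo ortho path, and the two forming bonds have made 34% of their change in bond order on average. The computed climb is a 16.4 kcal/mol barrier in electronic energy above the separated molecules at ωB97M-V/def2-TZVP//B3LYP-D3(BJ)/def2-SVP in the gas phase on the endo ortho path.

Now set the two ortho paths beside each other. The barrier in electronic energy above the separated molecules at ωB97M-V/def2-TZVP//B3LYP-D3(BJ)/def2-SVP in the gas phase of the endo ortho path and that of the exo ortho path lie 0.5 kcal/mol apart, which counts as about the same. The endo ortho path and the exo ortho path lie too close to name a winner.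

And the meta paths? The barrier in electronic energy above the separated molecules at ωB97M-V/def2-TZVP//B3LYP-D3(BJ)/def2-SVP in the gas phase on the endo meta path, 17.4 kcal/mol, and that on the exo meta path, 17.9 kcal/mol, are about the same. Across the pairings, the barrier in electronic energy above the separated molecules at ωB97M-V/def2-TZVP//B3LYP-D3(BJ)/def2-SVP in the gas phase on the exo meta path, 17.9 kcal/mol, is higher than that on the endo ortho path, 16.4 kcal/mol. The four paths span a range of 1.5 kcal/mol between the lowest and the highest value of the barrier in electronic energy above the separated molecules at ωB97M-V/def2-TZVP//B3LYP-D3(BJ)/def2-SVP in the gas phase in the series.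

What sets the transition states apart? Take the two new bonds on each path. At the transition state of the exo ortho path, C4-C7 is further along than C6-C1, and C6-C7 is further along than C4-C1 at the transition state of the exo meta path. At the transition state of the endo meta path, C6-C7 is further along than C4-C1, and at the transition state of the endo ortho path, C6-C1 is less advanced than C4-C7. As for the position along the path, the transition state is early in all four paths.

How evenly do the two bonds form on each path? Side by side, in rising order of the synchronicity at the transition state: the endo ortho path, 0.57, and the exo ortho path, 0.61, about the same; the endo meta path, 0.71, and the exo meta path, 0.74, about the same.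

Last come the finished rings. The exo ortho product comes with a reaction energy of -48.4 kcal/mol in electronic energy between the separate, relaxed molecules of the two sides at ωB97M-V/def2-TZVP//B3LYP-D3(BJ)/def2-SVP in the gas phase on the exo ortho path. For the exo meta product the calculation has a reaction energy of -49.9 kcal/mol in electronic energy between the separate, relaxed molecules of the two sides at ωB97M-V/def2-TZVP//B3LYP-D3(BJ)/def2-SVP in the gas phase on the exo meta path. The endo meta product shows a reaction energy of -49.3 kcal/mol in electronic energy between the separate, relaxed molecules of the two sides at ωB97M-V/def2-TZVP//B3LYP-D3(BJ)/def2-SVP in the gas phase on the endo meta path. The endo ortho product has a reaction energy of -49.5 kcal/mol in electronic energy between the separate, relaxed molecules of the two sides at ωB97M-V/def2-TZVP//B3LYP-D3(BJ)/def2-SVP in the gas phase on the endo ortho path.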